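Look at the ring before anything else. The reactant `C[c:7]1c(N)c[o:8][cH:2]1` is a five-membered ring with one oxygen, O8. C2 is bonded to O8 and carries the hydrogen H2. Its ring neighbour C7 carries a methyl group, and the ring carbon beyond C7 carries an amino group. Now look at the product, `C[C@@H:7]1C(N)=C[O+:8]=[C-:2]1`. The former H2 sits on C7, which has four single bonds there, and C2 is drawn with a negative formal charge beside a positively charged O8.

Which bonds must change? C2-H2 breaks and C7-H2 forms. C2, C7 and H2 make up a ring of three atoms at the transition state.

What would you expect from the drawings alone? A forecaster who saw only the structures reasoned that the step destroys the stabilised ring and leaves a two-coordinate carbon at C2. It reasoned that the reverse shift should need only a small barrier, so the forward barrier should lie close above the energy of the product. The forecaster therefore expected a very costly step. It also expected the transition state to be late, with H2 already near its new carbon. The forecaster pictured the hydrogen bridging both carbons at the saddle, so the two bonds should change together. It expected a smooth path in one stage through one saddle.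

Now walk along the path with me. Two conventions come at the outset: the level is B3LYP-D3(BJ)/def2-SVP in the gas phase and the energies are given in electronic energy, unless something else is named; a barrier is counted from the minimum at the reactant end of the path; and the bond orders are of Wiberg's kind, in the IAO basis.

Where does H2 stand at the start of the stretch? At this level, 1% into the stretch of the path in which the bonds change, the energy at B3LYP-D3(BJ)/def2-SVP stands at 41.7 kcal/mol; C7-H2 is 1.80 Å long (bond order 0.05), C2-H2 is 1.13 Å long (0.89).

How high is the top? The calculation gives a barrier of 69.8 kcal/mol in electronic energy above the minimum at the reactant end of the path at B3LYP-D3(BJ)/def2-SVP in the gas phase, and beside it a barrier of 66.1 kcal/mol in electronic energy above the minimum at the reactant end of the path at ωB97M-V/def2-TZVP//B3LYP-D3(BJ)/def2-SVP in the gas phase. On the height, the blind forecast of 75.0 kcal/mol for the barrier in electronic energy above the minimum at the reactant end of the path at B3LYP-D3(BJ)/def2-SVP in the gas phase came out 5.2 kcal/mol too high.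

Where on the path does the top lie? At this level, the transition state comes at 44% of the stretch of the path in which the bonds change. On its position, the blind forecast that the transition state would be late does not hold: the saddle point is central.

Past the saddle, keep your eye on the two distances from H2 to the two carbons. At this level, 76% into the stretch of the path in which the bonds change, the energy at B3LYP-D3(BJ)/def2-SVP stands at 64.3 kcal/mol; C7-H2 is 1.14 Å long (bond order 0.78), C2-H2 is 1.75 Å long (0.11).

What about the sequence of the two bonds? The calculation finds that C2-H2 reaches half of its change at 39% of the stretch of the path in which the bonds change, and that C7-H2 reaches half of its change at 41% of that stretch. On the sequence, the blind forecast that the two bonds would change together along the path is left without a verdict here.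

One question is left, the shape of the path as a whole. On that, the forecast that the path would run in one stage holds: along the path the bonds change in one stage.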